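Two bonds have to form and one has to break across `CC(C)(Br)[C:6]#[CH:1].C[BH:7]C>>CC(C)(Br)[C:6](=[CH2:1])[B:7](C)C`: C6-B7 and C1-H7 form, B7-H7 breaks. As drawn, from left to right, this step is a hydroboration of an alkyne by a free monomeric borane, boron and hydrogen adding to one side over four centres.

What are the two molecules? The alkyne is a terminal one: C1 bears one hydrogen, and C6 bears a carbon that carries bromine and two methyl groups. In the borane, B7 bears two methyl groups and H7.

Which alkyne carbon takes which atom? B7 joins C6, the internal alkyne carbon, and H7 joins C1, the terminal one.

What is new in the product? C6-C1 drops to a double bond. C6 now bears B7 and the bromine-bearing carbon, C1 is a methylene end with two hydrogens, and B7 bears C6 and its two methyl groups.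

The two barriers are taken from the separated molecules; one level serves throughout, B3LYP-D3(BJ)/def2-SVP in the gas phase, for geometries and harmonic frequencies too; in this class two molecules meet at the saddle point. To the electronic barrier is added the change in zero-point energy, the energy that a molecule's vibrations keep even at absolute zero.

This step's barrier goes from 2.2 kcal/mol in electronic energy to 4.5 kcal/mol with zero-point energy: by +2.3 kcal/mol. Among 76 steps of this class the correction runs from +0.1 kcal/mol to +2.2 kcal/mol in four cases of five, with +1.8 kcal/mol as its median; the step told here lies over that range.

A margin of 1.7 kcal/mol around the electronic barrier plus 1.8 kcal/mol took in at least four in five of these steps: keep it for a further step. Here: 4.0 kcal/mol by the sum, 4.5 kcal/mol by the calculation: 0.5 kcal/mol apart, inside the margin; the margin is the longer of that range's two sides from the median, so a step beyond the end nearer the median can still lie inside it.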